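The drawn structures come before any claim: `C[C@@](CSc1ccc(F)cc1)(C(=O)Nc1ccc(C#N)cc1C(F)(F)F)[OH:5].CC(C)[C:8](=O)[n+:1]1ccc(N2CCCC2)cc1.CC(=O)[O-:9]>>CC(C)[C:8](=O)[O:5][C@](C)(CSc1ccc(F)cc1)C(=O)Nc1ccc(C#N)cc1C(F)(F)F.CC(=O)[OH:9].c1c[n:1]ccc1N1CCCC1`. The drawing shows an acyl transfer from an acyl pyridinium ion to an alcohol, with a carboxylate taking the proton.

What can be read off the drawing? The hydroxyl oxygen O5 bears H5 and stands on a carbon that also carries a methyl group, a methylene group joined to sulfur, and an amide carbonyl. The amide nitrogen bears a ring with a cyano group and a trifluoromethyl group. C8 is a carbonyl carbon with an isopropyl group, and it is bonded to N1, the positively charged nitrogen of a six-membered ring. The ring carbon opposite N1 carries a pyrrolidine ring. O9 is the negatively charged oxygen of the acetate. Between the two sides of the arrow, O5-C8 forms, H5-O9 forms, C8-N1 breaks and O5-H5 breaks.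

What would someone say from the drawing alone? The forecaster had the structures, the changing bonds, the method and what was asked, and no number. The forecaster reasoned that the opposite charges would lie close together in the gas phase. It reasoned that part of this attraction should remain at the saddle point and should keep the barrier down. Two features were expected to raise the barrier. The substitution at the carbon bearing O5 and the branched isopropyl group at C8 would hinder attack. The pyrrolidino group should make C8 less electrophilic and the pyridine a poorer leaving group. Against this, the neighbouring amide should make the hydroxyl proton more acidic and might help a developing oxyanion.

The forecaster expected C8-N1 to be clearly stretched but unbroken at the saddle point, since departure of the pyridine should follow the oxygen attack. The forecaster reasoned that forming O5-C8 would demand alkoxide character on O5. H5 should therefore have moved largely to O9 and should remain shared with O5.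

What can be set against these claims? Coordinates and energies were taken from OrbMol v2 (a neural network potential). The potential approximates ωB97M-V/def2-TZVPD. Each electronic energy includes a correction from a small network taught on related steps at the potential's target DFT level. The scale is gas-phase electronic energy, from the minimum on the reactant side; at the start of the path the molecules form a single complex.

How high is the barrier? The calculation gives a 20.1 kcal/mol barrier. The blind guess of 14.0 kcal/mol for the barrier proved 6.1 kcal/mol too low. What does the step yield in energy? The balance comes to a -3.4 kcal/mol reaction energy, from one end of the path to the other, the products staying together as one complex. The start is one located arrangement of the partners, in one conformer, which need not be the lowest.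

Next, the bonds. GFN2-xTB supplied the bond orders, of Wiberg's kind.

What is there between O5 and C8? The transition state shows O5-C8 measuring 1.92 Å in the transition structure and a bond order of 0.37 for O5-C8. The product shows O5-C8 measuring 1.35 Å at the path's end.

What of O5-H5, the bond that breaks? The reactant has an O5-H5 separation of 1.00 Å at the reactant end. The saddle point has O5-H5 at 1.25 Å at the saddle and a bond order of 0.35 for O5-H5.

C8-N1 is the next bond to question. The saddle point gives it a bond order of 0.84 for C8-N1. The reactant has C8-N1 measuring 1.46 Å at the reactant end, and the computed saddle point shows C8-N1 measuring 1.53 Å at the saddle point. The guess of 1.65 Å for C8-N1 proved 0.12 Å too long.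

One bond remains: H5-O9. The transition state gives it a bond order of 0.47 for H5-O9. The product has an H5-O9 length of 0.98 Å at the end of the path, and the transition state has H5-O9 at 1.17 Å at the saddle point. The forecast of 1.15 Å for H5-O9 was 0.02 Å too short. The electronic energies include no zero-point energy, while a hydrogen moves in this step. Not drawn is a hydrogen bond at the transition state and at the end, from a hydrogen on nitrogen that stays on its atom to a carbonyl oxygen (one bond from C8). A hydrogen bond that is not drawn joins a hydrogen on nitrogen of the substrate that stays on its atom to O5 at the start. The path ends with the pyridine off the carbon, and a shallow adduct in between cannot be ruled out at the reference level.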